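`C[C:1](N)=[O:6].O=[CH:9][NH2:8]`

Question: what does exchanging the amino group on C1 for a hydroxy group do to the barrier of this double hydrogen transfer and to its transition state?

The reaction of the amino member is `C[C:1](N)=[O:6].O=[CH:9][NH2:8]>>C[CH:1](N)[OH:6].O=[C:9]=[NH:8]`. In the hydroxy member `C[C:1](=[O:6])O` takes the place of `C[C:1](N)=[O:6]`, and the partner `[NH2:8][CH:9]=O` stays as it is. The varied group sits directly on C1, an atom that receives a new bond, and next to O6. As drawn, C1-H9 forms and O6-H8 forms, while C9-H9 breaks and N8-H8 breaks. The reacting atoms make up a ring of six atoms.

The forecaster reasoned that the transfer of H9 to carbon would be the demanding part of the step. It reasoned that an amino group would feed its lone pair into the carbonyl group more strongly than a hydroxy group would. The amide carbon should then be the poorer acceptor for H9, and the forecaster thought that the conjugation given up on the way to the tetrahedral carbon would cost more there. A more basic O6 in the amide might help H8 to settle, but the forecaster judged that this help should be secondary. The hydroxy member was therefore expected to have the lower barrier.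

On conventions, unless something else is named, an energy here is an electronic energy at ωB97M-V/def2-TZVP on geometries from B3LYP-D3(BJ)/def2-SVP in the gas phase, and a barrier is counted from the complex of the two partners. For the two barriers the calculation gives this result: the barrier in electronic energy above the complex of the two partners at ωB97M-V/def2-TZVP//B3LYP-D3(BJ)/def2-SVP in the gas phase of the hydroxy member and that of the amino member lie 0.4 kcal/mol apart, which counts as about the same. On the two barriers side by side: the blind forecast that the hydroxy member would have the lower barrier does not hold: the barrier in electronic energy above the complex of the two partners at ωB97M-V/def2-TZVP//B3LYP-D3(BJ)/def2-SVP in the gas phase for the amino member, 57.0 kcal/mol, and that for the hydroxy member, 57.4 kcal/mol, are about the same.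

Now the transition states, where the charges are IAO charges and the bond orders are of Wiberg's kind, in the IAO basis, at B3LYP-D3(BJ)/def2-SVP. The group stands on C1. At that atom, the charge on C1 at the transition state of the amino member, 0.37 e, is more negative than that at the transition state of the hydroxy member, 0.44 e. For the hydrogen moving between the carbons and for several charges, the two members are about the same in the C1-H9 distance, the C9-H9 distance, the charge on H9, the charge on H8 and the charge on O6, all at the transition state. The other hydrogen, H8, is where the geometries part: O6-H8 at the transition state of the amino member, 1.05 Å, is shorter than that bond at the transition state of the hydroxy member, 1.12 Å, and N8-H8 at the transition state of the hydroxy member, 1.37 Å, is shorter than that bond at the transition state of the amino member, 1.53 Å. At the nitrogen that gives up H8, the charge on N8 at the transition state of the amino member, -0.55 e, is more negative than that at the transition state of the hydroxy member, -0.51 e. Within the amino member, O6-H8 is further along than C1-H9 at the transition state of the amino member, and at the transition state of the amino member, N8-H8 is further along than C9-H9. In each member the two bonds to H8 can be set against each other: N8-H8 and O6-H8 are about equally far along at the transition state of the amino member, and at the transition state of the hydroxy member, N8-H8 and O6-H8 are about equally far along. As for the place on the path, the transition state of the amino member is late, whereas the transition state of the hydroxy member is central. Where the step ends, the reaction energy in electronic energy between the minima at the two ends of the path at ωB97M-V/def2-TZVP//B3LYP-D3(BJ)/def2-SVP in the gas phase for the hydroxy member, 22.8 kcal/mol, is lower than that for the amino member, 25.9 kcal/mol.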